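In the step `CO[C@H:6]1[C:3](=O)[CH:5]=[C:4]1c1ccccc1Cl>>CO/[CH:6]=[C:4](/c1ccccc1Cl)[CH:5]=[C:3]=O`, the one bond that has to break is C3-C6, and none has to form. As drawn, from left to right, this step is an electrocyclic ring opening of a cyclobutenone to a vinylketene. The drawing also shifts the bonds next to that cleavage: C5-C4 drops to a single bond, C4-C6 rises to a double bond, and C3-C5 rises to a double bond.

The reactant is a four-membered ring. Around it, C3 carries the carbonyl oxygen, C5 carries a hydrogen, C4 carries the chlorophenyl group, and C6 carries a hydrogen and the methoxy group. The bond that goes therefore joins the carbonyl carbon to the carbon bearing the methoxy group. C6 is a stereocentre in the reactant, and in the product it is one end of a carbon-carbon double bond. The product is an open chain running through C6, C4, C5 and C3, and it ends in the oxygen on C3.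

Several questions follow from these drawings. How stretched is C3-C6 at the transition state? How far have the neighbouring bonds moved by then? Does charge separate between C3 and C6 as they part? How high is the barrier, and where does the step end?

Take the breaking bond to begin with. The optimised reactant has a C3-C6 distance of 1.58 Å at the reactant end of the path, and the saddle point has a C3-C6 distance of 2.11 Å at the transition state. In what follows, bond orders are Wiberg bond orders in the IAO basis and charges are IAO charges, at B3LYP-D3(BJ)/def2-SVP. The same saddle point carries a bond order of 0.40 for C3-C6 at the transition state, and C3-C6 has covered 57% of the way to its product bond order. The transition state is central. The neighbouring bonds there carry a bond order of 1.35 for C3-C5 at the transition state, a bond order of 1.23 for C4-C6 and a bond order of 1.32 for C5-C4. Along the path the bonds change in one stage.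

Now the charges on the two carbons that part. The reactant has C3 with a charge of 0.34 e at the reactant end of the path and C6 with a charge of 0.04 e. The calculation then finds C3 with a charge of 0.36 e at the transition state and C6 with a charge of 0.01 e.

That leaves the energy of the step. What follows is electronic energy at ωB97M-V/def2-TZVP on geometries from B3LYP-D3(BJ)/def2-SVP in the gas phase, with each barrier counted from the minimum at the reactant end of the path, wherever nothing else is named. This ring opening has a barrier that comes to 36.0 kcal/mol above the minimum at the reactant end of the path, in electronic energy at ωB97M-V/def2-TZVP//B3LYP-D3(BJ)/def2-SVP in the gas phase. The step ends with a reaction energy of 2.9 kcal/mol between the minima at the two ends of the path, in electronic energy at ωB97M-V/def2-TZVP//B3LYP-D3(BJ)/def2-SVP in the gas phase.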